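`FC(F)(F)c1ccc([C@H:3]([CH2:5][CH:6]=[CH2:4])[CH:9]=[CH2:2])cc1>>FC(F)(F)c1ccc(/[CH:3]=[CH:9]/[CH2:2][CH2:4][CH:6]=[CH2:5])cc1`

`c1ccc(O[C@H:3]([CH2:5][CH:6]=[CH2:4])[CH:9]=[CH2:2])cc1>>c1ccc(O/[CH:3]=[CH:9]/[CH2:2][CH2:4][CH:6]=[CH2:5])cc1`

One class holds both reactions shown: taken from left to right as drawn, either one is a Cope rearrangement.

The two structures differ in a single change: the 4-(trifluoromethyl)phenyl member carries a 4-(trifluoromethyl)phenyl group on C3, and the phenoxy member carries a phenoxy group there. On the left-hand side of each reaction stands an open-chain diene. In it, C3 bears the group and is bonded to C5 and C9, C9-C2 is a double bond ending in a methylene carbon, and the methylene carbon C5 links C3 to C6, with C4-C6 as the second double bond. On the right-hand side stands an isomeric open-chain diene, whose carbon chain runs C3, C9, C2, C4, C6, C5.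

Both reactions change the same bonds. C4-C2 forms, a new bond between the two methylene ends of the left-hand side. C5-C3 breaks. C6-C5 rises to a double bond, and so does C3-C9, while C4-C6 drops to a single bond, and so does C9-C2.

The changed group sits on C3 on both sides, directly on an atom whose bonds change: it is attached through a ring carbon in the 4-(trifluoromethyl)phenyl member and through its oxygen in the phenoxy member. On the left-hand side C3 is a stereocentre and carries the bond C5-C3; on the right-hand side it is an end of the double bond C3-C9, with the group trans to C2.

Both reaction energies are defined alike: the difference between the reactant and the product, each at its lowest located minimum, with the left-hand side subtracted; the reaction energies compared are electronic ones, from the single level B3LYP-D3(BJ)/def2-SVP; the structures of reactants and products were optimised once, in the gas phase, and both media use them; a difference of 1.0 kcal/mol or less is too close to call; above that, the lower reaction energy is the more negative or less positive one.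

For the reaction energy in the gas phase the calculation returns -5.8 kcal/mol for the 4-(trifluoromethyl)phenyl member and -2.4 kcal/mol for the phenoxy member, so that the 4-(trifluoromethyl)phenyl member lies 3.4 kcal/mol lower.

The 4-(trifluoromethyl)phenyl member's reaction energy in a conductor-like polarizable continuum model of toluene amounts to -5.7 kcal/mol, the phenoxy member's to -2.2 kcal/mol, so that the 4-(trifluoromethyl)phenyl member lies 3.5 kcal/mol lower.

The difference, the phenoxy member's reaction energy less the 4-(trifluoromethyl)phenyl member's, is itself a reaction energy: that of a formal exchange, the phenoxy member's reaction run forwards and the 4-(trifluoromethyl)phenyl member's run backwards.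

On going from the gas phase to the conductor-like model of toluene the reaction energy of the 4-(trifluoromethyl)phenyl member shifts by +0.1 kcal/mol, the one of the phenoxy member by +0.2 kcal/mol; with its sign, the difference is +3.4 kcal/mol before and +3.5 kcal/mol after the change, 0.1 kcal/mol apart.

In this class, where 234 pairs of 188 reactions are counted, the median sizes are 0.1 kcal/mol for the shift of a reaction energy and 0.1 kcal/mol for the change of a difference; in eight pairs out of ten the change stays at 0.4 kcal/mol or less; a lower member can be named in the gas phase in 166 pairs: in the conductor-like model of toluene the same member is lower in 162, the other in none, and the call is too close in 4; the pairs counted for the class include this pair.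

For a pair of the class that was not counted, the difference in the gas phase is kept as the estimate in the conductor-like model of toluene, with 0.4 kcal/mol either way covering eight cases out of ten; the lower member stays the lower in 162 of 166 pairs that can be ranked; here the difference is no steadier than a single reaction energy, whose median shift is 0.1 kcal/mol against 0.1 kcal/mol; what is measured is the change of medium, not the error of the continuum model.

This pair: a change of 0.1 kcal/mol in the difference, within the 0.4 kcal/mol that covers eight pairs in ten; the ranking is the same both times: the 4-(trifluoromethyl)phenyl member lies lower in the gas phase and in the conductor-like model of toluene.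

How often such an estimate holds was counted on some computed cases of the class; for further cases it may hold less often.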